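I start with what is drawn. The reactant is `C1=C[CH2:1][CH2:2][CH2:6]OC1`, a ring of seven atoms with one oxygen and one double bond. C1 sits next to that double bond and carries H1. C2 is a methylene group between C1 and C6. C6 is a methylene group bonded to the ring oxygen. The product is `C(=C/[CH:1]=[CH2:2])/CO[CH3:6]`, an open chain.

Now I list the bonds. C2-C6 breaks, and that opens the ring. C1-H1 breaks. C6-H1 forms, so C6 ends as the methyl group of a methyl ether. C2-C1 rises to a double bond, and it stands next to the double bond that was already there. The reacting atoms C1, C2, C6 and H1 make a ring of four atoms at the transition state.

What would one expect from this alone? The forecaster reasoned that a hydrogen crossing a ring of four atoms while a carbon-carbon bond is cut should cost a great deal. It thought that the position of C1 beside the double bond would weaken the bond to H1, and that the conjugated diene in the product should help somewhat. The forecaster judged that a sigma bond traded for a pi bond should make the step cost energy, so it expected a late transition state. The forecaster pictured the carbon-carbon bond as the weakest link, so it expected that bond to stretch while H1 stayed on C1. It expected the hydrogen to hop across afterwards in a second phase, so the path should run in two stages through one transition state.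

Now I walk the path. I need my conventions in place: the level is B3LYP-D3(BJ)/def2-SVP in the gas phase and the energies are given in electronic energy, unless something else is named; a barrier is counted from the minimum at the reactant end of the path. Also, bond orders are Wiberg bond orders in the IAO basis and charges are IAO charges.

I look at the start of the stretch and ask where H1 stands and how long the ring bond is. The calculation gives this point as follows: 2% into the stretch of the path in which the bonds change, the electronic energy at B3LYP-D3(BJ)/def2-SVP in the gas phase stands at 41.0 kcal/mol above the minimum at the reactant end of the path; C6-H1 is 2.45 Å long (bond order 0.01), C1-H1 is 1.11 Å long (0.90), C2-C6 is 2.01 Å long (0.89).

Next question: how high is the top? The calculation gives a barrier of 111.1 kcal/mol in electronic energy above the minimum at the reactant end of the path at B3LYP-D3(BJ)/def2-SVP in the gas phase. Beside it stands a barrier of 117.5 kcal/mol in electronic energy above the minimum at the reactant end of the path at ωB97M-V/def2-TZVP//B3LYP-D3(BJ)/def2-SVP in the gas phase. On the height: the blind forecast of 82.0 kcal/mol for the barrier in electronic energy above the minimum at the reactant end of the path at B3LYP-D3(BJ)/def2-SVP in the gas phase came out 29.1 kcal/mol too low.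

Where on the path is that top? By the calculation, the transition state lies at 48% of the stretch of the path in which the bonds change. On the position: the blind forecast that the transition state would be late does not hold: judged by how far the bond changes have come, the transition state is central.

I move past the top and look at the same three bonds again, with an eye on which carbon H1 now belongs to. In the calculation, 73% into the stretch of the path in which the bonds change, the electronic energy at B3LYP-D3(BJ)/def2-SVP in the gas phase stands at 80.2 kcal/mol above the minimum at the reactant end of the path; C6-H1 is 1.15 Å long (bond order 0.62), C1-H1 is 2.00 Å long (0.00), C2-C6 is 2.24 Å long (0.06).

Now the sequence. I ask about the ring bond and the new bond to hydrogen. The calculation finds that along the path C2-C6 changes before C6-H1. On the ring bond against the old bond to hydrogen: the blind forecast that C2-C6 would change before C1-H1 along the path gets no firm call, as the printed numbers point both ways: the lengths at the start of the stretch put C2-C6 ahead, while the bond orders past the top put C1-H1 slightly ahead. On the number of phases: the forecast that the path would run in two stages does not hold: along the path the bonds change in one stage.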